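`FC(F)(F)[C:5]#[N+:9][O-:2].COC[C:6](C(F)F)=[O:4]`

I need two new bonds, C5-O4 and O2-C6, in this reaction: `FC(F)(F)[C:5]#[N+:9][O-:2].COC[C:6](C(F)F)=[O:4]>>COC[C@@:6]1(C(F)F)[O:2][N:9]=[C:5](C(F)(F)F)[O:4]1`. The step drawn here, read from left to right, is a 1,3-dipolar cycloaddition of a nitrile oxide to a carbonyl group.

I start with `[O-:2][N+:9]#[C:5]C(F)(F)F`. C5 carries the trifluoromethyl group. C5 is triply bonded to N9, and N9 carries O2. N9 holds the formal positive charge and O2 the formal negative charge. Now `COC[C:6](=[O:4])C(F)F`. C6 is double bonded to O4. C6 also carries a difluoromethyl group and a methoxymethyl group. That makes one carbon and one oxygen as the reacting end of this partner.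

Next the right-hand side. `COC[C@@:6]1(C(F)F)[O:2][N:9]=[C:5](C(F)(F)F)[O:4]1` has a five-membered ring, and I walk round it: C6, O2, N9, C5, O4, back to C6. O2 is joined to C6 and O4 is joined to C5. C5 keeps the trifluoromethyl group. C6 keeps both of its side groups and is now a stereocentre. O4-C6 drops to a single bond. C5-N9 is triple on the left and double on the right. N9 and O2 stay joined, and the formal charges are gone.

That is what the drawing gives me. The energies and bond orders come from the calculation. I fix its terms now. Unless something else is named, an energy here is an electronic energy at B3LYP-D3(BJ)/def2-SVP in the gas phase, and a barrier is counted from the complex of the two partners. Bond orders are Wiberg bond orders in the IAO basis.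

I follow the path from the reactant end. Along the path the bonds change in one stage. Where does the transition state lie? The transition state lies at 40% of the stretch of the path in which the bonds change. How high does it stand? The calculation gives an 18.0 kcal/mol barrier in electronic energy above the complex of the two partners at B3LYP-D3(BJ)/def2-SVP in the gas phase. Beside it stands an 18.4 kcal/mol barrier in electronic energy above the complex of the two partners at ωB97M-V/def2-TZVP//B3LYP-D3(BJ)/def2-SVP in the gas phase. How far have the bond changes come there? Judged by how far the bond changes have come at the transition state, 30% on average (under 40% early, over 60% late), the transition state is early; the per cent of the stretch says where it lies on the way, which is another measure.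

I look at C5-O4 and O2-C6 at that saddle point. What are their lengths and bond orders? At 40% of the stretch of the path in which the bonds change the electronic energy at B3LYP-D3(BJ)/def2-SVP in the gas phase is 18.0 kcal/mol above the complex of the two partners, with C5-O4 at 1.93 Å (bond order 0.33), O2-C6 at 2.18 Å (0.26).

Now I move on along the path and look at the same atoms again. C5 is the carbon with the trifluoromethyl group, and C6 the carbon with the difluoromethyl group. What do C5-O4 and O2-C6 show further along? At 76% of that stretch the energy is -2.0 kcal/mol, with C5-O4 at 1.51 Å (bond order 0.87), O2-C6 at 1.85 Å (0.65). The point at 76% of that stretch is not the path's end: its energy stands 25.4 kcal/mol above the minimum at the product end of the path. The step carries a -27.4 kcal/mol reaction energy in electronic energy between the minima at the two ends of the path at B3LYP-D3(BJ)/def2-SVP in the gas phase. With the geometries unchanged, a better level, ωB97M-V/def2-TZVP, gives this step a reaction energy of -37.1 kcal/mol.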